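`C1C[C:7](=[O+:4][O-:2])C1.COC(=O)C(C)(C)[SH:1]`

Two bonds have to be made and one broken: C7-S1 and O2-H1 form, S1-H1 breaks, all in `C1C[C:7](=[O+:4][O-:2])C1.COC(=O)C(C)(C)[SH:1]>>COC(=O)C(C)(C)[S:1][C:7]1([O:4][OH:2])CCC1`. As drawn, from left to right, this step is an addition of the S-H bond of a single thiol molecule across a carbonyl oxide, computed in the gas phase.

Take nothing on trust, and start with what the drawing itself shows. The structure `[O-:2][O+:4]=[C:7]1CCC1` holds a four-membered ring of carbon atoms. C7 belongs to that ring and is double-bonded to O4, which bears the formal positive charge, while O2, at the end of the chain, bears the formal negative one. In `COC(=O)C(C)(C)[SH:1]`, S1 is bonded to H1 and to a carbon that also bears two methyl groups and the ester group. In `COC(=O)C(C)(C)[S:1][C:7]1([O:4][OH:2])CCC1`, C7 is still a ring member and carries both S1 and O4, and the former H1 is bonded to O2. C7-O4 drops to a single bond. S1 and H1, neighbours in the thiol, end up on different atoms of the other molecule: S1 on C7, the former H1 on O2. The drawing fixes these two ends and nothing between them.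

Terms come ahead of any number. The level is B3LYP-D3(BJ)/def2-SVP in the gas phase, the energies are given in electronic energy and a barrier is counted from the complex of the two partners, unless something else is named. Bond orders are Wiberg bond orders in the IAO basis.

Now the atoms themselves. Where does H1 stand between S1 and O2, and how far does S1 stand from C7? 2% of the way along the stretch of the path in which the bonds change, the electronic energy at B3LYP-D3(BJ)/def2-SVP in the gas phase lies 4.3 kcal/mol above the complex of the two partners; C7-S1 measures 3.07 Å (bond order 0.06), O2-H1 measures 1.72 Å (0.13), S1-H1 measures 1.40 Å (0.84).

Where on this stretch does the transition state lie? The transition state is reached at 22% of the stretch of the path in which the bonds change. And what do C7-S1, O2-H1 and S1-H1 measure there? 22% of the way along the stretch of the path in which the bonds change, the electronic energy at B3LYP-D3(BJ)/def2-SVP in the gas phase lies 5.8 kcal/mol above the complex of the two partners; C7-S1 measures 2.86 Å (bond order 0.17), O2-H1 measures 1.38 Å (0.32), S1-H1 measures 1.53 Å (0.64).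

How high is that saddle point, counted properly? The calculation gives a 5.8 kcal/mol barrier in electronic energy above the complex of the two partners at B3LYP-D3(BJ)/def2-SVP in the gas phase. Beside it stands a 7.7 kcal/mol barrier in electronic energy above the complex of the two partners at ωB97M-V/def2-TZVP//B3LYP-D3(BJ)/def2-SVP in the gas phase.

How far have the three bonds really come at that saddle point? At the transition state the three forming and breaking bonds stand, on average, at 26% of their change in bond order; under 40% counts as early and over 60% as late, so it is early; the per cent of the stretch measures something else, the place on the way.

Do O2-H1 and S1-H1 change as a pair, or one after the other? Along the path O2-H1 and S1-H1 change together. Is either of the two further on at the transition state? O2-H1 and S1-H1 are about equally far along at the transition state. And where do O2-H1 and C7-S1 each pass the midpoint of their change? O2-H1 is half changed at 25% of the stretch of the path in which the bonds change, and C7-S1 is half changed at 41% of that stretch.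

One more check on the three bonds: what has become of them at the far edge of the stretch? 100% of the way along the stretch of the path in which the bonds change, the electronic energy at B3LYP-D3(BJ)/def2-SVP in the gas phase lies 21.7 kcal/mol below the complex of the two partners; C7-S1 measures 2.00 Å (bond order 0.87), O2-H1 measures 0.98 Å (0.80), S1-H1 measures 2.34 Å (0.07). From the point at 100% of that stretch the energy has 4.7 kcal/mol yet to fall to the minimum at the product end of the path. For the whole step the calculation arrives at a reaction energy of -26.4 kcal/mol in electronic energy between the minima at the two ends of the path at B3LYP-D3(BJ)/def2-SVP in the gas phase.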